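Start with what sits on the reacting atoms in `Oc1ccc(/[CH:1]=[CH:8]/[O:9][CH2:5][CH:6]=[CH2:2])cc1`. C1 carries the ring that bears the hydroxy group, and it is double-bonded to C8. C8 is attached to the ether oxygen O9, and O9 holds the methylene carbon C5 of an allyl group, whose other two carbons are C6 and the terminal C2. In the product, `Oc1ccc([C@H:1]([CH2:2][CH:6]=[CH2:5])[CH:8]=[O:9])cc1`, C1 has become a carbon with four different neighbours: the ring, a hydrogen, the aldehyde carbon C8 and the methylene carbon C2.

Reading the two drawings side by side gives the list of changes. C1-C2 forms, which joins the two ends of the chain. O9-C5 breaks, which releases the allyl group from oxygen. C8-O9 rises to a double bond and becomes the aldehyde carbonyl. C5-C6 rises to a double bond and becomes the new terminal alkene. C1-C8 drops to a single bond. C6-C2 drops to a single bond. One bond forms, one breaks, and the allyl group ends up attached through its other end.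

At the saddle point the reacting atoms form a ring of six, and the calculation finds it as a chair. The saddle point and the minima on both sides of it were optimised at a single level, and every other level was applied to those same geometries.

For somebody who reads a barrier in a paper, two practical questions are open. What does leaving the geometry's own level do to the barrier of this step? And how high is the barrier at each of the levels?

A convention is needed here: the level is B3LYP-D3(BJ)/def2-SVP in the gas phase and the energies are given in electronic energy, unless something else is named; a barrier is counted from the reactant at its lowest located minimum.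

The shifts come ahead of the barriers, starting with the two levels that keep the same functional name and differ in basis set. For the Pople-type basis, in electronic energy in the gas phase, the change from B3LYP-D3(BJ)/def2-SVP to B3LYP-D3(BJ)/6-31G(d)//B3LYP-D3(BJ)/def2-SVP lowers the barrier, counted from the reactant at its lowest located minimum, by 1.8 kcal/mol. For the triple-zeta basis, in electronic energy in the gas phase, the change from B3LYP-D3(BJ)/def2-SVP to B3LYP-D3(BJ)/def2-TZVP//B3LYP-D3(BJ)/def2-SVP lowers the barrier, counted from the reactant at its lowest located minimum, by 1.5 kcal/mol.

Next are the two levels with other names. With the Minnesota one, in electronic energy in the gas phase, the change from B3LYP-D3(BJ)/def2-SVP to M06-2X/6-311+G(d,p)//B3LYP-D3(BJ)/def2-SVP raises the barrier, counted from the reactant at its lowest located minimum, by 5.3 kcal/mol. With the range-separated one, in electronic energy in the gas phase, the change from B3LYP-D3(BJ)/def2-SVP to ωB97X-D/def2-SVP//B3LYP-D3(BJ)/def2-SVP raises the barrier, counted from the reactant at its lowest located minimum, by 7.1 kcal/mol.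

Now the barriers themselves, in the same order of levels after the geometry's own: on the geometries optimised at B3LYP-D3(BJ)/def2-SVP, the saddle point's and those of the minima on both sides, the barrier in electronic energy above the reactant at its lowest located minimum in the gas phase comes to 25.5 kcal/mol at B3LYP-D3(BJ)/def2-SVP, 23.7 kcal/mol at B3LYP-D3(BJ)/6-31G(d), 24.0 kcal/mol at B3LYP-D3(BJ)/def2-TZVP, 30.8 kcal/mol at M06-2X/6-311+G(d,p) and 32.6 kcal/mol at ωB97X-D/def2-SVP.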